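Notes to self on this substitution, `CC(C)(C)[S-:1].CO[CH2:5][Br:9]>>CO[CH2:5][S:1]C(C)(C)C.[Br-:9]`. Start with what is drawn. S1 carries the formal negative charge and sits on a tert-butyl carbon. C5 is a methylene carbon joined to Br9 on one side and to the oxygen of a methoxy group on the other. In the step S1-C5 forms and C5-Br9 breaks, giving `COCSC(C)(C)C` and free bromide.

What would one expect from the structures alone? The forecaster pictured a backside attack of the sulfur on the methylene carbon. The forecaster reasoned that the neighbouring oxygen would feed lone-pair density into the reacting carbon at the transition state and should make the climb easier than for a plain alkyl bromide. The forecaster judged bromide an excellent leaving group and the thiolate a soft, polarizable nucleophile that should pay little for shedding solvent on approach. The tert-butyl group was expected to cost only a small amount, since the forecaster thought the attacked carbon open. For the reaction energy the forecaster argued that the charge would end on a better anion, and it reasoned that oxygen donation in the starting bromide should temper the release somewhat.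

Now the convention, once: barriers are counted from the separated molecules; the geometries were optimised in that medium too; unless something else is named they are given in electronic energy, in a conductor-like polarizable continuum model of acetonitrile, at ωB97M-V/def2-TZVP//B3LYP-D3(BJ)/ma-def2-SVP (with p functions on hydrogen). On that footing the saddle point stands at a 1.2 kcal/mol barrier in electronic energy above the separated molecules at ωB97M-V/def2-TZVP//B3LYP-D3(BJ)/ma-def2-SVP (with p functions on hydrogen) in a conductor-like polarizable continuum model of acetonitrile. The blind forecast of 10.0 kcal/mol for the barrier in electronic energy above the separated molecules at ωB97M-V/def2-TZVP//B3LYP-D3(BJ)/ma-def2-SVP (with p functions on hydrogen) in a conductor-like polarizable continuum model of acetonitrile came out 8.8 kcal/mol too high. Across the whole step the calculation finds a reaction energy of -38.8 kcal/mol in electronic energy between the separate, relaxed molecules of the two sides at ωB97M-V/def2-TZVP//B3LYP-D3(BJ)/ma-def2-SVP (with p functions on hydrogen) in a conductor-like polarizable continuum model of acetonitrile. As for that energy, the blind forecast of -20.0 kcal/mol for the reaction energy in electronic energy between the separate, relaxed molecules of the two sides at ωB97M-V/def2-TZVP//B3LYP-D3(BJ)/ma-def2-SVP (with p functions on hydrogen) in a conductor-like polarizable continuum model of acetonitrile came out 18.8 kcal/mol too high.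

Which zero is meant? The two partners form a complex on the way in, and counting from it yields a 5.1 kcal/mol barrier in electronic energy above the complex of the two partners at ωB97M-V/def2-TZVP//B3LYP-D3(BJ)/ma-def2-SVP (with p functions on hydrogen) in a conductor-like polarizable continuum model of acetonitrile. At the level of the geometry itself, counted from the complex of the two partners the barrier in electronic energy at B3LYP-D3(BJ)/ma-def2-SVP (with p functions on hydrogen) in a conductor-like polarizable continuum model of acetonitrile is 3.5 kcal/mol higher than counted from the separated molecules. Keep basis-set superposition in mind: with a double-zeta basis, partners that sit close use each other's basis functions, so the complex and the saddle point both come out a few kcal/mol too low relative to the separated molecules.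

Next the level, same geometries throughout: keeping the structures of the saddle point and of the minima on both sides as B3LYP-D3(BJ)/ma-def2-SVP (with p functions on hydrogen) gave them, the barrier in electronic energy above the separated molecules in a conductor-like polarizable continuum model of acetonitrile is -0.7 kcal/mol at B3LYP-D3(BJ)/ma-def2-SVP (with p functions on hydrogen), 1.0 kcal/mol at M06-2X/def2-TZVP, 0.6 kcal/mol at PBE0-D3(BJ)/def2-TZVP and 1.2 kcal/mol at ωB97M-V/def2-TZVP.

Finally the medium. For acetonitrile, going from the gas phase to a conductor-like polarizable continuum model of acetonitrile at B3LYP-D3(BJ)/ma-def2-SVP (with p functions on hydrogen), both on the geometries optimised in a conductor-like polarizable continuum model of acetonitrile, in electronic energy, raises the barrier, counted from the separated molecules, by 14.0 kcal/mol. For dichloromethane, going from the gas phase to a conductor-like polarizable continuum model of dichloromethane at B3LYP-D3(BJ)/ma-def2-SVP (with p functions on hydrogen), both on the geometries optimised in a conductor-like polarizable continuum model of acetonitrile, in electronic energy, raises the barrier, counted from the separated molecules, by 12.6 kcal/mol. And for the water model, going from the gas phase to a conductor-like polarizable continuum model of water at B3LYP-D3(BJ)/ma-def2-SVP (with p functions on hydrogen), both on the geometries optimised in a conductor-like polarizable continuum model of acetonitrile, in electronic energy, raises the barrier, counted from the separated molecules, by 14.2 kcal/mol.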